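Which bonds are made and broken in the step `COC[C:1]([C-:5](C#N)[N+:2](C)=[CH2:4])=[O:6]>>COC[C:1]1=[C:5](C#N)[N:2](C)[CH2:4][O:6]1`, and what is the molecule on each side? The bond to be made is C4-O6, and it joins the methylene end to the carbonyl oxygen. What has to be given up is the second bond of each of two double bonds: N2-C4 drops to a single bond, and C1-O6 drops to a single bond. C5-C1 rises to a double bond. As drawn, from left to right, this step is a ring closure of an acyl azomethine ylide to a 4-oxazoline. The molecule on the left is an open chain with a formal positive charge on N2 and a formal negative charge on C5. C5 carries the cyano group and N2 carries a methyl group. C1 is a carbonyl carbon with a methoxymethyl group on it, and C4 is a methylene carbon with two hydrogens. The molecule on the right has the same atoms and carries no formal charge. It has a five-membered ring with one oxygen and one nitrogen as ring atoms. In that ring O6 is an ether oxygen bonded to C1 and C4, and N2 is an amine nitrogen. Both reaction energies are taken between the reactant and the product, each at its lowest located minimum, the reactant side's energy being taken off the product side's; in this class one molecule becomes another; the geometries, the harmonic frequencies and the energies all come from one level, B3LYP-D3(BJ)/def2-SVP in the gas phase. For this step the calculation gives a reaction energy of -2.6 kcal/mol in electronic energy and of -1.4 kcal/mol with zero-point energy: its correction is +1.2 kcal/mol. Zero-point energy is what vibrations hold even at absolute zero, and the correction is its change from the reactant side to the product side; as many molecules leave as entered, and what changes is how stiff the vibrations are. Whatever the class, over 17,607 computed steps in which one molecule becomes another, the largest with 26 non-hydrogen atoms, the correction has a median of 0.0 kcal/mol, and four in five lie between -0.9 kcal/mol and +1.9 kcal/mol; without a class to go by, the rule by the count of molecules gives the estimate: the electronic reaction energy itself, with a margin of 1.9 kcal/mol. Within the class, over 55 counted steps, the correction has its median at +1.1 kcal/mol; +0.9 kcal/mol to +1.3 kcal/mol holds four of five; this step lies inside that range. The class's own rule puts the reaction energy with zero-point energy of a further step of the class at its electronic reaction energy plus 1.1 kcal/mol, margin 0.2 kcal/mol (how far that range reaches from its median: at least four in five of the counted steps stay within that margin); neither margin says how accurate a reaction energy is at this level: each measures the spread of the correction. On this step the rule by the count of molecules adds nothing: -2.6 kcal/mol against -1.4 kcal/mol computed, 1.2 kcal/mol apart, inside the count's margin of 1.9 kcal/mol. The class's rule yields -2.6 kcal/mol plus 1.1 kcal/mol, that is -1.5 kcal/mol, and leaves 0.1 kcal/mol to the computed -1.4 kcal/mol: inside the class's margin of 0.2 kcal/mol; here the class's rule comes nearer.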